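Look at `OC[C@H:9]([O:2][CH:4]=[CH2:3])[CH:1]=[CH2:6]` and ask what sits around the reacting atoms. C9 carries a hydroxymethyl group, the ether oxygen O2 and the vinyl group made of C1 and C6. O2 in turn carries the second vinyl group, C4 and C3. What has to happen to reach `OC/[CH:9]=[CH:1]/[CH2:6][CH2:3][CH:4]=[O:2]`? C3-C6 forms and O2-C9 breaks. C4-O2 rises to a double bond and so does C9-C1, while C3-C4 drops to a single bond and C1-C6 drops to a single bond. At the transition state the reacting atoms make a ring of six atoms, in the boat shape.

How high would you put the climb before seeing any number? The forecaster reasoned that no charges appear, so the shape of the ring should set the height. It thought that the hydroxyl group would lean on O2 in the starting minimum, which should add to every climb counted from there. The forecaster expected the boat to cost extra over a chair. For the reaction energy, the forecaster argued that a strong carbon-oxygen double bond would be won, and it expected the step to release energy.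

Now the convention: energies are given in electronic energy at ωB97M-V/def2-TZVP//B3LYP-D3(BJ)/def2-SVP in the gas phase, unless something else is named, and a barrier is counted from the reactant at its lowest located minimum. For this saddle point the calculation finds a 35.2 kcal/mol barrier in electronic energy above the reactant at its lowest located minimum at ωB97M-V/def2-TZVP//B3LYP-D3(BJ)/def2-SVP in the gas phase. On that height, the blind forecast of 33.0 kcal/mol for the barrier in electronic energy above the reactant at its lowest located minimum at ωB97M-V/def2-TZVP//B3LYP-D3(BJ)/def2-SVP in the gas phase was 2.2 kcal/mol too low. The two sides differ by a reaction energy in electronic energy between the separate, relaxed molecules of the two sides at ωB97M-V/def2-TZVP//B3LYP-D3(BJ)/def2-SVP in the gas phase that comes to -15.1 kcal/mol. The blind forecast of -18.0 kcal/mol for the reaction energy in electronic energy between the separate, relaxed molecules of the two sides at ωB97M-V/def2-TZVP//B3LYP-D3(BJ)/def2-SVP in the gas phase was 2.9 kcal/mol too low.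

Is that the only number you may quote for this climb? Walk through the kinds of energy. With vibrations at rest included, you get a 33.8 kcal/mol barrier in electronic energy with zero-point energy above the reactant at its lowest located minimum at ωB97M-V/def2-TZVP//B3LYP-D3(BJ)/def2-SVP in the gas phase. The enthalpy of activation is the gap between saddle point and reactant once zero-point and thermal energy have been added to the electronic energy. Here it is a 33.4 kcal/mol barrier in enthalpy above the reactant at its lowest located minimum at ωB97M-V/def2-TZVP//B3LYP-D3(BJ)/def2-SVP in the gas phase. Next comes a 34.5 kcal/mol barrier in free energy (harmonic, 1 atm) above the reactant at its lowest located minimum at ωB97M-V/def2-TZVP//B3LYP-D3(BJ)/def2-SVP in the gas phase. Treat the soft vibrations separately, change the standard state, and you have a 34.4 kcal/mol barrier in free energy (low modes after Grimme, 1 M) above the reactant at its lowest located minimum at ωB97M-V/def2-TZVP//B3LYP-D3(BJ)/def2-SVP in the gas phase.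

What do other levels say on the same geometries? Side by side, keeping the structures of the saddle point and of the minima on both sides as B3LYP-D3(BJ)/def2-SVP gave them, the barrier in electronic energy above the reactant at its lowest located minimum in the gas phase is 27.7 kcal/mol at B3LYP-D3(BJ)/def2-SVP, 28.0 kcal/mol at B3LYP/6-31G(d), 26.7 kcal/mol at B3LYP-D3(BJ)/def2-TZVP, 36.6 kcal/mol at M06-2X/6-31G(d) and 35.2 kcal/mol at ωB97M-V/def2-TZVP. One shift deserves your attention: set against B3LYP-D3(BJ)/def2-SVP, M06-2X/6-31G(d)//B3LYP-D3(BJ)/def2-SVP raises the barrier, counted from the reactant at its lowest located minimum, by 8.9 kcal/mol, both in electronic energy in the gas phase. And a surrounding medium? For the polar one, going from the gas phase to the SMD (solvation model based on density) continuum model of acetonitrile at B3LYP-D3(BJ)/def2-SVP, in electronic energy, moves the barrier, counted from the reactant at its lowest located minimum, by 0.8 kcal/mol, which counts as about the same. For the other, going from the gas phase to the SMD (solvation model based on density) continuum model of toluene at B3LYP-D3(BJ)/def2-SVP, in electronic energy, moves the barrier, counted from the reactant at its lowest located minimum, by 0.9 kcal/mol, which counts as about the same.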